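Notes to self, one step: `C[C:3]#[N+:1][S-:4].C[CH:8]=[O:2]>>C[C:3]1=[N:1][S:4][O:2][C@H:8]1C`. In `C[C:3]#[N+:1][S-:4]`, C3 carries a methyl group and a triple bond to N1; N1 bears the formal positive charge and S4, the end atom on N1, the formal negative charge. In `C[CH:8]=[O:2]`, acetaldehyde, C8 carries a methyl group and a hydrogen and is double-bonded to O2. As drawn, from left to right, this step is a 1,3-dipolar cycloaddition of a nitrile sulfide to a carbonyl group. This way round is one of two ways in which these two partners could add; calculation alone does not settle which way such partners take in an experiment. Two bonds form: C3-C8 between the two carbons and S4-O2 between sulfur and the carbonyl oxygen. C8-O2 drops to a single bond and C3-N1 drops to a double bond. In the product `C[C:3]1=[N:1][S:4][O:2][C@H:8]1C`, a five-membered ring is new and the formal charges are gone; C3 now bears C8, and C8 is a stereocentre with O2, a hydrogen and a methyl group on it. On geometries from B3LYP-D3(BJ)/def2-SVP throughout: electronic energies in the gas phase, with barriers from the separated molecules. This step's barrier reads 20.9 kcal/mol at B3LYP/def2-SVP and 15.0 kcal/mol at B3LYP-D3(BJ)/def2-SVP, a move by -5.9 kcal/mol. In its class 52 steps are computed alike, median move -7.7 kcal/mol; between -9.1 kcal/mol and -6.0 kcal/mol fall eight of ten moves: this step lies over the upper end of that span. The barrier at B3LYP-D3(BJ)/def2-SVP of a next step computed alike is estimated by its barrier at B3LYP/def2-SVP with the class's median added, give or take 1.7 kcal/mol: for eight of ten or more of the counted steps the allowance was enough. With nothing added this step's barriers at B3LYP/def2-SVP and at B3LYP-D3(BJ)/def2-SVP lie 5.9 kcal/mol apart; the sum with the median, 13.2 kcal/mol, is 1.8 kcal/mol off, outside the allowance. This step is not among the 52 steps counted.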